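Seeing the structures, the forecaster thought at once of the kind of step they draw. The step as drawn is `c1ccc([N+:8](=[CH2:6])[O-:5])cc1.O=C1OC[CH:9]=[CH:2]1>>O=C1OC[C@H:9]2[O:5][N:8](c3ccccc3)[CH2:6][C@@H:2]12`. As drawn, from left to right, this step is a 1,3-dipolar cycloaddition of a nitrone to an alkene. Partner A is `[CH2:6]=[N+:8]([O-:5])c1ccccc1`, which bears O5, C6 and N8, and partner B is `O=C1[CH:2]=[CH:9]CO1`, which bears C2 and C9.

Before any figure, a sceptic asks what the drawing alone can settle. C6 and O5 are the two ends of the dipole, with N8 between them and a phenyl ring on N8. C2 and C9 are the carbons of the ring double bond in partner B; the carbonyl group is attached to C2, and C9 carries the ring's methylene end. Two bonds form, C6-C2 and O5-C9, and no bond breaks. The new ring holds five atoms, O5, N8, C6, C2 and C9, and it shares C2 and C9 with the ring of partner B. The drawing leaves three things open: how high the climb is, how long each forming bond is at the saddle point, and where that saddle point lies between the two ends of the path.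

The forecaster reasoned, mistakenly, that the carbonyl group on C2 should make C2 the more electrophilic carbon; in fact that group makes the far carbon, C9, the more electrophilic one. It expected C6-C2 to be the shorter and more advanced bond, with O5-C9 lagging. The forecaster reasoned that conjugation would be lost in both partners on the way up, and that the supposed activation at C2 should ease the climb. The forecaster concluded that an exothermic step should have an early transition state, with both forming bonds still long. It guessed a figure for the barrier and a length for each forming bond.

Now the climb has to be put in numbers. Energies are given in electronic energy at ωB97M-V/def2-TZVP//B3LYP-D3(BJ)/def2-SVP in the gas phase, unless something else is named, and a barrier is counted from the complex of the two partners. The transition state computed for this step is the endo one. On the geometries optimised at B3LYP-D3(BJ)/def2-SVP, the saddle point's and those of the minima on both sides, the barrier in electronic energy above the complex of the two partners in the gas phase comes to 12.8 kcal/mol at B3LYP-D3(BJ)/def2-SVP, 13.6 kcal/mol at M06-2X/6-31G(d), 16.4 kcal/mol at M06-2X/def2-TZVP, 10.4 kcal/mol at PBE0-D3(BJ)/def2-SVP and 15.7 kcal/mol at ωB97M-V/def2-TZVP. The blind forecast of 15.0 kcal/mol for the barrier in electronic energy above the complex of the two partners at ωB97M-V/def2-TZVP//B3LYP-D3(BJ)/def2-SVP in the gas phase lies 0.7 kcal/mol under the calculated value and counts as a hit.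

A climb alone leaves open where the path ends. For that end the calculation supplies a reaction energy of -26.8 kcal/mol in electronic energy between the minima at the two ends of the path at ωB97M-V/def2-TZVP//B3LYP-D3(BJ)/def2-SVP in the gas phase.

Next comes the geometry: how long is the carbon-carbon contact at the saddle point? The optimised structure has C6-C2 at 2.16 Å at the transition state. The forecast of 2.20 Å for C6-C2 is 0.04 Å longer than the calculated value and counts as a hit. The oxygen end needs the same check, and there the structure shows O5-C9 at 2.03 Å. The forecast of 2.40 Å for O5-C9 is 0.37 Å longer than the calculated value. The guess that C6-C2 would be the shorter of the two forming bonds does not hold. What do these two contacts become at the end of the path? The finished ring shows C6-C2 at 1.54 Å at the product end of the path and O5-C9 at 1.44 Å.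

Which pair of frontier orbitals lies closer across the two partners? The calculation has the HOMO of partner A at -6.2 eV at B3LYP-D3(BJ)/def2-SVP and the LUMO of partner B at -1.5 eV at B3LYP-D3(BJ)/def2-SVP. The gap from the HOMO of partner A to the LUMO of partner B at B3LYP-D3(BJ)/def2-SVP, 4.7 eV, is smaller than the gap from the HOMO of partner B to the LUMO of partner A at B3LYP-D3(BJ)/def2-SVP, 6.0 eV.

Does charge cross between the partners on the way up? By bond order is meant the Wiberg bond order in the IAO basis, by charge the IAO charge, at B3LYP-D3(BJ)/def2-SVP. Partner A has given up 0.05 e of charge at the transition state, and partner B has taken up 0.05 e of charge at the transition state. Atom by atom, the carbon end of the dipole starts as C6 with a charge of -0.24 e at the reactant end of the path and then appears as C6 with a charge of -0.16 e at the transition state. The alkene carbon it meets is read the same way, as C2 with a charge of -0.22 e at the reactant end of the path and then C2 with a charge of -0.26 e at the transition state.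

That leaves the position of the saddle point between the two ends. The forming bonds carry a bond order of 0.38 for C6-C2 and a bond order of 0.40 for O5-C9. Among the bonds inherited from the reactants, the same structure has a bond order of 1.36 for C6-N8, a bond order of 1.41 for C2-C9 and a bond order of 1.18 for N8-O5. How much of the road does each forming bond cover? C6-C2 stands at 39% of its change in bond order, and O5-C9 stands at 42% of its change in bond order. Along the path O5-C9 and C6-C2 change together, and the path runs in one stage. On average the two forming bonds stand at 40% of their change in bond order at the transition state. The blind forecast that the transition state would be early does not hold: this is a central transition state.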